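Take nothing on trust here, beginning with the drawing. At the reactant end of the path stands `C[O:1][C@@H:6](N)[C@H:3]1C[O:7]1`, with every bond as drawn. A three-membered ring holds O7, C3 and a methylene carbon. C3 carries C6 as a substituent outside that ring, and C6 bears an amino group and the methoxy oxygen O1. The product is `C[O:1][C@H:3]1C[O:7][C@@H:6]1N`, a four-membered ring in which O7 is joined to C6, while O1 with its methyl group now stands on C3.

What has to change is read off by comparing the two drawings. C6-O7 forms and C3-O1 forms. C6-O1 breaks and C3-O7 breaks. The bond between C3 and C6 stays, so the two oxygens trade places across it, and the reacting atoms O1, C6, C3 and O7 make up a ring of four atoms at the transition state.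

The drawings leave several things open. Where on the path does the transition state lie? Do the four bonds change together or one after the other? How high is the barrier?

Two conventions must be fixed, or the numbers mean nothing. On energies: unless something else is named, an energy here is an electronic energy at B3LYP-D3(BJ)/def2-SVP in the gas phase, and a barrier is counted from the minimum at the reactant end of the path. On bonds: the bond orders are of Wiberg's kind, in the IAO basis.

Where do the four atoms stand at the start of the stretch, and what is the energy there? The things to look at are the two oxygen-carbon contacts that are to become bonds, and the two bonds drawn in the reactant. In the calculation, 1% into the stretch of the path in which the bonds change, the electronic energy at B3LYP-D3(BJ)/def2-SVP in the gas phase stands at 15.3 kcal/mol above the minimum at the reactant end of the path; C6-O7 is 2.52 Å long (bond order 0.03), C3-O1 is 2.24 Å long (0.04), C6-O1 is 1.62 Å long (0.76), C3-O7 is 1.44 Å long (0.91).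

The next thing a sceptic asks for is the top of the profile and its place. On that, the transition state comes at 36% of the stretch of the path in which the bonds change. By the same measure, judged by how far the bond changes have come, the transition state is central.

What do the four bonds look like on the product side of the top? The entry to check is the closing of the four-membered ring, set beside the methoxy group's new attachment. The computed path shows that 75% into the stretch of the path in which the bonds change, the electronic energy at B3LYP-D3(BJ)/def2-SVP in the gas phase stands at 25.2 kcal/mol above the minimum at the reactant end of the path; C6-O7 is 2.05 Å long (bond order 0.51), C3-O1 is 1.42 Å long (0.93), C6-O1 is 2.34 Å long (0.04), C3-O7 is 2.16 Å long (0.06).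

Is there an order among the four bonds that the calculation settles? For the ring-closing bond against the methoxy shift, along the path C6-O7 lags behind C3-O1. Against the two bonds that are given up, along the path C6-O7 lags behind C6-O1, and along the path C6-O7 lags behind C3-O7. Does that lag bring a halt on the way? As for the shape of the profile, the path runs in one stage.

That leaves the height. The path's own top corresponds to a 55.2 kcal/mol barrier in electronic energy above the minimum at the reactant end of the path at B3LYP-D3(BJ)/def2-SVP in the gas phase. One method alone is thin evidence, and a second energy on the same geometries yields a 60.7 kcal/mol barrier in electronic energy above the minimum at the reactant end of the path at ωB97M-V/def2-TZVP//B3LYP-D3(BJ)/def2-SVP in the gas phase.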